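I start with the groups that sit on and next to the atoms about to react, as the drawing gives them: `CCC/[C:2](C)=[S+:1]/[O-:4].COC(=O)[CH:3]=[CH2:7]>>CCC[C@@:2]1(C)[S:1][O:4][CH2:7][C@H:3]1C(=O)OC`. The step drawn here, read from left to right, is a 1,3-dipolar cycloaddition of a sulfine (a thiocarbonyl oxide) to an alkene.

The sulfine is `CCC/[C:2](C)=[S+:1]/[O-:4]`. Its carbon, C2, carries a methyl group and a straight propyl chain, and it has no hydrogen. C2 is double-bonded to S1, which bears the formal positive charge. S1 is also bonded to O4, which bears the formal negative charge. The three atoms make an open chain, with the substituted carbon C2 at one end, S1 in the middle and O4 at the other end.

The alkene is `[CH2:7]=[CH:3]C(=O)OC`, the methyl ester of acrylic acid, and its two alkene carbons are plainly different. C3 carries one hydrogen and the ester group, whose carbonyl carbon is bonded directly to C3. C7 is the bare methylene end, with two hydrogens and no other group.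

Now the bonds. The two ends of the sulfine chain meet the two alkene carbons. The carbon end, C2, meets the ester-bearing C3, and C2-C3 forms. The oxygen end, O4, meets the methylene end, C7, and O4-C7 forms. C2-S1 drops to a single bond, and C3-C7 drops to a single bond. The formal charges on S1 and O4 are gone in the drawn product.

That product is `CCC[C@@:2]1(C)[S:1][O:4][CH2:7][C@H:3]1C(=O)OC`, a five-membered ring that runs from C2 to S1, on to O4, C7 and C3, and back to C2. Sulfur and oxygen are neighbours in this ring. C2 is now a ring carbon with the methyl group and the propyl chain still on it, and its ring neighbours are S1 and C3. C3 keeps its hydrogen and its ester group, and its ring neighbours are C2 and C7. Both C2 and C3 are drawn as stereocentres, side by side in the ring.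

At the saddle point the reacting atoms C2, S1, O4, C7 and C3 form a ring of five atoms, and the arrangement is endo, with the ester carbonyl group s-trans to the C3-C7 double bond.

Energies are electronic, at B3LYP-D3(BJ)/def2-SVP in the gas phase, counted from the complex of the two partners; how far a bond has come means the share made of its change in Wiberg bond order between the path's two ends. The barrier comes to 16.7 kcal/mol, the reaction energy to -24.1 kcal/mol. At the saddle point C2-C3 measures 2.38 Å (bond order 0.31) and O4-C7 measures 1.92 Å (bond order 0.47). 40%: so far, on the mean, the two forming bonds have come at the saddle point; over 299 steps of the class, computed alike, the median is 37%, and the middle eight tenths run from 33% to 39%: this step lies at the upper edge of that span, within a point of its end. Cut in two at their median reaction energy, -30.6 kcal/mol, these steps part so: the more downhill half has its saddle points at a median of 36%, the other half at 38%: in this class the bonds have come less far at the saddle points of the more downhill steps; this step is of the less downhill half. From class to class: of the 87 classes computed alike, the third whose median reaction energies are the most downhill (-107.9 kcal/mol to -31.5 kcal/mol) has its classes' saddle points at a median of 27%, the middle third 39%, the third at the uphill end (-9.5 kcal/mol to +39.7 kcal/mol) 51%; this step's class, at -30.6 kcal/mol, is of the middle third; for related steps textbooks know this direction, the more downhill the earlier the saddle point, as the Hammond postulate. Within 4 points of the median of this step's class: there lie eight of ten or more of its steps, and so much a next step of the class has to allow for; less far the more downhill that next step is. A basis as small as def2-SVP describes oxidised sulfur poorly. On the same geometries the more reliable ωB97M-V/def2-TZVP gives this step a barrier of 24.8 kcal/mol and a reaction energy of -20.2 kcal/mol. At ωB97M-V/def2-TZVP the median reaction energy for this step's class would be about -27 kcal/mol in place of -30.6 kcal/mol.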